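On seeing `CC(C)(C)[CH:7]=[O:2]` and `[NH:1]=O` side by side, the forecaster thought of a four-centre addition of the nitrogen-hydrogen bond to the carbonyl group. The structures as drawn fix the bookkeeping. In the reactants H1 is bonded to N1, and C7 is doubly bonded to O2. In the product `CC(C)(C)[CH2:7][O:2][N:1]=O` the former H1 sits on C7, O2 is bonded to N1, and N1 keeps its double bond to its own oxygen. C7-H1 forms, O2-N1 forms, N1-H1 breaks, and C7-O2 drops to a single bond. The whole change reads `CC(C)(C)[CH:7]=[O:2].O=[NH:1]>>CC(C)(C)[CH2:7][O:2][N:1]=O`. The tert-butyl group stays on C7 on both sides and takes no part in the change of bonds.

The forecaster reasoned that a ring of four reacting atoms could not give the hydrogen the collinear arrangement that a transfer would want. It reasoned that this cramped geometry should push the barrier above what a six-centre transfer would demand. The forecaster judged the tert-butyl group to be a weak donor toward the carbonyl carbon, and it thought that its effect on the barrier would be small. The forecaster assumed that the addition would release energy, which should tilt the transition state toward the reactant side. It reasoned, however, that the four-centre geometry would force much reorganisation of the bonds, so the transition state was expected to be central. For C7-H1 the forecaster pictured a stretched contact that should lie between a normal carbon-hydrogen bond and a mere approach. For O2-N1 the forecaster expected a long distance, since it thought nitrogen-oxygen single bonds long in themselves and pictured this one as only partly made.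

The energies are electronic energies at B3LYP-D3/TZVP in the gas phase, each side as the set optimised it, each molecule on its own: the energies and the saddle point come from the RGD1 data set, which assigned the saddle point to this reaction with a trained classifier and reports no path followed from it at a DFT level. Ours are the bond orders (Wiberg, IAO basis) and the IAO charges, at B3LYP-D3(BJ)/def2-SVP on the set's geometries.

At the saddle point the reacting atoms C7, H1, N1 and O2 form a ring of four atoms. The hydrogen comes up for inspection at once, and the optimised structure has a C7-H1 distance of 1.36 Å at the transition state. On this carbon-hydrogen contact, the forecast of 1.35 Å for C7-H1 is 0.01 Å shorter than the calculated value and counts as a hit. On the other side of the same hydrogen the geometry shows an N1-H1 distance of 1.43 Å. The remaining closing edge of the ring joins the carbonyl oxygen to nitrogen, and the calculation finds an O2-N1 distance of 2.08 Å. The forecast of 1.80 Å for O2-N1 is 0.28 Å shorter than the calculated value.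

The bond orders describe the same picture in another currency. The hydrogen is held by C7-H1 with a bond order of 0.44 and by N1-H1 with a bond order of 0.42. The ring is completed by O2-N1 with a bond order of 0.36 and C7-O2 with a bond order of 1.35. For the two bonds to the hydrogen, C7-H1 stands at 46% of its change in bond order, and N1-H1 stands at 53% of its change in bond order. For the oxygen-nitrogen edge, O2-N1 stands at 33% of its change in bond order. Over the set, the three forming and breaking bonds have made 44% of their change in bond order on average. Concerning the position of the saddle point between the two sides, the blind forecast that the transition state would be central holds: the transition state is central.

The energies come next. The balance between the two sides is a -13.3 kcal/mol reaction energy. For the back reaction the computed figure is a reverse barrier of 39.6 kcal/mol above the product. In the forward direction the addition faces a 26.3 kcal/mol barrier above the separate reactants. With regard to this height, the blind forecast of 32.0 kcal/mol for the barrier lies 5.7 kcal/mol over the calculated value.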